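`CC(=O)/[CH:2]=[CH:4]/[O:7][CH2:3]/[CH:6]=[CH:8]/C`

I start with the bonds. C2-C8 forms. O7-C3 breaks. That is one new bond and one lost bond, all inside one molecule, `CC(=O)/[CH:2]=[CH:4]/[O:7][CH2:3]/[CH:6]=[CH:8]/C`. Around them the drawn bonds shift: C4-O7 rises to a double bond, C3-C6 rises to a double bond, C2-C4 drops to a single bond, C6-C8 drops to a single bond. I count the reacting atoms: C2, C4, O7, C3, C6, C8. They form a ring of six atoms at the transition state, and the optimised saddle point is a chair. The product is `CC(=O)[C@H:2]([C@@H:8](C)[CH:6]=[CH2:3])[CH:4]=[O:7]`, with an aldehyde at C4 and a terminal alkene at C3.

How high is the saddle point? And which number do I mean when I say that? I fix a convention now: unless something else is named, an energy here is an electronic energy at ωB97M-V/def2-TZVP on geometries from B3LYP-D3(BJ)/def2-SVP in the gas phase, and a barrier is counted from the reactant at its lowest located minimum.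

With that settled, the calculation finds a barrier in electronic energy above the reactant at its lowest located minimum at ωB97M-V/def2-TZVP//B3LYP-D3(BJ)/def2-SVP in the gas phase that comes to 32.8 kcal/mol.

Now I change the kind of energy, one rung at a time. What does zero-point energy do? Here going from electronic energy to electronic energy with zero-point energy at B3LYP-D3(BJ)/def2-SVP in the gas phase lowers the barrier, counted from the reactant at its lowest located minimum, by 1.6 kcal/mol. The next rung is thermal: going from electronic energy to enthalpy at B3LYP-D3(BJ)/def2-SVP in the gas phase lowers the barrier, counted from the reactant at its lowest located minimum, by 2.0 kcal/mol. On the reference level the enthalpy version is a barrier in enthalpy above the reactant at its lowest located minimum at ωB97M-V/def2-TZVP//B3LYP-D3(BJ)/def2-SVP in the gas phase that comes to 30.9 kcal/mol. Then free energy: going from electronic energy to free energy (harmonic, 1 atm) at B3LYP-D3(BJ)/def2-SVP in the gas phase moves the barrier, counted from the reactant at its lowest located minimum, by 0.4 kcal/mol, which counts as about the same. How are the low modes handled? With the other treatment, going from electronic energy to free energy (low modes after Grimme, 1 atm) at B3LYP-D3(BJ)/def2-SVP in the gas phase moves the barrier, counted from the reactant at its lowest located minimum, by 0.8 kcal/mol, which counts as about the same.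

Next, I hold the geometries and swap the level. Side by side, the barrier in electronic energy above the reactant at its lowest located minimum in the gas phase, always with the saddle point and the minima on both sides as optimised at B3LYP-D3(BJ)/def2-SVP, comes to 28.1 kcal/mol at B3LYP-D3(BJ)/def2-SVP, 25.9 kcal/mol at B3LYP-D3(BJ)/def2-TZVP, 34.6 kcal/mol at M06-2X/6-31G(d), 31.6 kcal/mol at ωB97X-D/6-311+G(d,p) and 32.8 kcal/mol at ωB97M-V/def2-TZVP. I take each against the geometry's own level. To begin, set against B3LYP-D3(BJ)/def2-SVP, B3LYP-D3(BJ)/def2-TZVP//B3LYP-D3(BJ)/def2-SVP lowers the barrier, counted from the reactant at its lowest located minimum, by 2.2 kcal/mol, both in electronic energy in the gas phase. Then set against B3LYP-D3(BJ)/def2-SVP, M06-2X/6-31G(d)//B3LYP-D3(BJ)/def2-SVP raises the barrier, counted from the reactant at its lowest located minimum, by 6.5 kcal/mol, both in electronic energy in the gas phase. And set against B3LYP-D3(BJ)/def2-SVP, ωB97X-D/6-311+G(d,p)//B3LYP-D3(BJ)/def2-SVP raises the barrier, counted from the reactant at its lowest located minimum, by 3.5 kcal/mol, both in electronic energy in the gas phase.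

One item is left, the standard state. The standard state of a free energy for dissolved species is a fixed reference concentration of one mole per litre, in place of the reference pressure used for a gas. Quoted that way, the same saddle point has a barrier in free energy (harmonic, 1 M) above the reactant at its lowest located minimum at ωB97M-V/def2-TZVP//B3LYP-D3(BJ)/def2-SVP in the gas phase that comes to 32.4 kcal/mol.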